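`O=[S:8]1(=O)[CH2:6][CH:7]=[CH:5][CH2:3]1>>O=[S:8]=O.[CH2:6]=[CH:7][CH:5]=[CH2:3]`

`O=[S:8]1(=O)[CH2:6][CH:7]=[C:5](c2ccncc2)[CH2:3]1>>O=[S:8]=O.c1cc([C:5]([CH:7]=[CH2:6])=[CH2:3])ccn1`

One class holds both reactions shown: taken from left to right as drawn, either one is a cheletropic loss of sulfur dioxide from a 3-sulfolene to a diene.

Single change between the two structures: the hydrogen member has a hydrogen on C5, and the 4-pyridyl member has a 4-pyridyl group there, a six-membered ring with one nitrogen, joined to C5 through the ring carbon opposite that nitrogen. Left-hand side, both members: one molecule, a five-membered ring running S8, C6, C7, C5, C3 and back to S8, with two oxygens on S8 and a ring double bond at C7-C5. Right-hand side, both members: two separate molecules, sulfur dioxide and an open-chain diene. Bonds gone: C6-S8 breaks and C3-S8 breaks, and the ring is lost with them. Bonds the right-hand side has in their place: C6-C7 rises to a double bond and C5-C3 rises to a double bond, while C7-C5 drops to a single bond. Now the group's place. On the left it stands on C5, which is itself an atom whose bonds change, and C5 is bonded to C3, one of the two carbons bonded to S8. On the right it stands on C5 again, an inner carbon of the diene, at the junction of the C5-C3 double bond and the C7-C5 single bond.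

For both members the reaction energy is taken between the separate, relaxed molecules of the two sides, right-hand side less left-hand side; at neither level is a structure relaxed again: reactants and products stand as optimised at B3LYP-D3(BJ)/def2-SVP; reaction energies are ranked with their signs, the more negative being the lower, and not ranked at 1.0 kcal/mol or less apart; gas phase and electronic energy are common to the four reaction energies.

Taken at B3LYP-D3(BJ)/def2-SVP, the reaction energy is 6.0 kcal/mol in the hydrogen member's case and 8.9 kcal/mol in the 4-pyridyl member's; the hydrogen member's reaction energy is the lower of the two, by 2.9 kcal/mol.

The reaction energies at B3LYP-D3(BJ)/def2-TZVP are 11.8 kcal/mol (the hydrogen member) and 14.2 kcal/mol (the 4-pyridyl member): the hydrogen member is lower in reaction energy by 2.4 kcal/mol.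

Subtracting the hydrogen member's reaction energy from the 4-pyridyl member's gives the energy of a formal exchange: the 4-pyridyl member's reaction forwards, the hydrogen member's backwards.

As the level changes, the hydrogen member's reaction energy shifts by +5.8 kcal/mol, the 4-pyridyl member's by +5.3 kcal/mol; that takes the difference from +2.9 kcal/mol to +2.4 kcal/mol: a change of 0.5 kcal/mol.

From 294 reactions of this class 438 pairs were formed and counted: a pair's difference changes by a median of 0.6 kcal/mol, against 4.2 kcal/mol for a reaction energy alone, both as sizes; in eight pairs out of ten the change is 1.3 kcal/mol or less; of 330 pairs with a lower member at B3LYP-D3(BJ)/def2-SVP, that member is still the lower at B3LYP-D3(BJ)/def2-TZVP in 299, the other one in none, and the call is too close in 31; this pair is one of the pairs counted for the class.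

In the case of one more pair from this class, carry the difference at B3LYP-D3(BJ)/def2-SVP over unchanged; eight times out of ten the difference at B3LYP-D3(BJ)/def2-TZVP lies within 1.3 kcal/mol of that; the ranking is kept in 299 of 330 ranked pairs; one reaction energy alone shifts by 4.2 kcal/mol in the median, at least double the 0.6 kcal/mol of a difference; the counts compare one setting with the other and give no verdict on either level.

For this pair the rule is off by 0.5 kcal/mol, a miss within the 1.3 kcal/mol that covers eight pairs in ten; the ranking is the same both times: the hydrogen member lies lower at B3LYP-D3(BJ)/def2-SVP and at B3LYP-D3(BJ)/def2-TZVP.

How often such an estimate holds was counted on some computed cases of the class; for further cases it may hold less often.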